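`O=c1o[cH:4][cH:6][cH:1][c:3]1C(F)(F)F.COB(OC)[C:5]#[CH:9]>>COB(OC)[C:5]1=[CH:9][C@H:4]2OC(=O)[C@:3]1(C(F)(F)F)[CH:1]=[CH:6]2`

`O=c1o[cH:4][cH:6][cH:1][c:3]1C(F)(F)F.[CH:5]#[CH:9]>>O=C1O[C@H:4]2[CH:6]=[CH:1][C@:3]1(C(F)(F)F)[CH:5]=[CH:9]2`

As drawn, from left to right, either reaction is a Diels-Alder reaction of a 2-pyrone with an alkyne.

One change separates the two structures: on C5 of the alkyne, the dimethoxyboryl member has a boron atom carrying two methoxy groups, and the hydrogen member has a hydrogen atom. Everything else is shared. The other partner in both is a pyrone with a trifluoromethyl group on C3. Its six-membered ring runs through the ring oxygen, the carbonyl carbon, C3, C1, C6 and C4, with C3 next to the carbonyl carbon and C4 next to the ring oxygen. The diene is the chain C3, C1, C6, C4. The alkyne supplies C5 and C9, and C9 carries a hydrogen atom in both members.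

Two bonds form, C3-C5 and C4-C9, and none breaks as drawn. C3-C1 drops to a single bond, C6-C4 drops to a single bond, C1-C6 rises to a double bond, and C5-C9 ends as a double bond in place of the triple one. The changed group sits directly on C5, an atom that gains a bond, and that bond runs to the carbon bearing the trifluoromethyl group. Each product is a bicycle: a six-membered carbon ring of C3, C5, C9, C4, C6 and C1 with two double bonds, bridged between C3 and C4 by the carbonyl carbon and the ring oxygen of the lactone.

No lower barrier is named where the two lie within 1.0 kcal/mol; both kinds of energy rest on the geometries computed at B3LYP-D3(BJ)/def2-SVP, and the harmonic frequencies are computed there too; the numbers compared are barriers at B3LYP-D3(BJ)/def2-SVP in the gas phase; the two barriers have one kind of zero: the separated molecules; a free energy here means 298.15 K and an ideal gas at 1 atm for every molecule; the free energy, unlike the electronic energy, counts that two separate molecules give up free motion to reach one saddle point.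

The dimethoxyboryl member comes to a barrier of 12.4 kcal/mol in electronic energy, the hydrogen member to one of 17.9 kcal/mol; the dimethoxyboryl member's is the lower by 5.5 kcal/mol.

In free energy the calculation gives 27.7 kcal/mol for the dimethoxyboryl member and 29.7 kcal/mol for the hydrogen member, a gap of 2.0 kcal/mol with the dimethoxyboryl member as the lower.

The change from electronic energy to free energy moves the dimethoxyboryl member's barrier by +15.3 kcal/mol and the hydrogen member's by +11.8 kcal/mol; the hydrogen member's barrier less the dimethoxyboryl member's makes a gap of +5.5 kcal/mol before the change and of +2.0 kcal/mol after, a move of 3.5 kcal/mol.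

Taking the counted pairs of the class together, 533 pairs of 315 reactions, barriers move by 13.3 kcal/mol in the median, gaps by 0.6 kcal/mol, each taken without its sign; in eight of ten pairs the gap moves by 1.9 kcal/mol at most; where the gap is called in electronic energy, in 344 pairs, the order holds in free energy in 265, turns in 4 and is too close to call in 75; this pair is among those counted.

For a further pair of this class, take the gap in electronic energy as the estimate of the gap in free energy, usually to within 1.9 kcal/mol; against a gap's 0.6 kcal/mol, a barrier's own median move is 13.3 kcal/mol: twice as much or more; the 1.9 kcal/mol comes from the spread of the gaps' moves and holds nothing of the error of the harmonic treatment.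

This pair's own move of the gap, 3.5 kcal/mol, lies beyond the 1.9 kcal/mol of eight in ten; the pair's order holds: the dimethoxyboryl member has the lower barrier in electronic energy and in free energy.

How often such an estimate holds was counted on some computed cases of the class; for further cases it may hold less often.

B3LYP-D3(BJ)/def2-SVP puts the electronic barriers too low: on the same geometries ωB97M-V/def2-TZVP gives 19.5 kcal/mol for the dimethoxyboryl member and 22.2 kcal/mol for the hydrogen member. In free energy, by the same corrections as above, they become 34.8 kcal/mol for the dimethoxyboryl member and 34.0 kcal/mol for the hydrogen member, so there the two barriers are too close to rank.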